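Let us start with what the drawings give us. On the board stands the quinone `O=C1C=CC(=O)[C:7](F)=[CH:2]1`, with a fluorine on C7, and beside it two dienes: `[CH2:6]=[CH:9]/[CH:1]=[CH:5]/F`, the fluoro member, and `[CH2:6]=[CH:9]/[CH:1]=[CH:5]/C`, the methyl member. The group we change sits on C5, a terminal carbon of the diene, and C5 is an atom that gains a bond. Two new bonds form in this step: C5-C2 at that end and C6-C7 at the methylene end, where the partner is C7, the carbon with the fluorine of the quinone. The reacting atoms form a ring of six atoms at the transition state, exo in each member.

Before any energies, let us retell a blind forecast. The forecaster judged the quinone to be a strongly electron-poor partner. It reasoned that the barrier would depend mainly on how electron-rich the diene was. It thought a methyl group on C5 would act as a net donor and raise the filled frontier orbital of the diene. It thought a fluorine on C5 would pull density out through the sigma framework and lower that orbital, and that its lone-pair donation would only partly compensate. The forecaster expected the methyl member to have the lower barrier and the fluoro member to stand behind it by a stated margin.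

Barriers are counted from the separated molecules; unless something else is named they are given in electronic energy, in the gas phase, at ωB97M-V/def2-TZVP//B3LYP-D3(BJ)/def2-SVP. The blind forecast that the methyl member would have the lower barrier holds: the barrier in electronic energy above the separated molecules at ωB97M-V/def2-TZVP//B3LYP-D3(BJ)/def2-SVP in the gas phase for the methyl member, 15.6 kcal/mol, is lower than that for the fluoro member, 18.3 kcal/mol. On the size of the gap, the blind forecast of 2.0 kcal/mol for the gap by which the methyl member would lie below the other, both barriers taken in electronic energy above the separated molecules at ωB97M-V/def2-TZVP//B3LYP-D3(BJ)/def2-SVP in the gas phase, came out 0.7 kcal/mol too small, which counts as a hit. In the calculation, the barrier in electronic energy above the separated molecules at ωB97M-V/def2-TZVP//B3LYP-D3(BJ)/def2-SVP in the gas phase of the fluoro member lies 2.7 kcal/mol above that of the methyl member. Beside this pair we can write a second one: the barrier in electronic energy above the separated molecules at B3LYP-D3(BJ)/def2-SVP in the gas phase for the methyl member, 8.8 kcal/mol, is lower than that for the fluoro member, 12.1 kcal/mol.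

Now we walk to the transition states and look at the bond on the carbon we changed. C5-C2 at the transition state of the fluoro member, 2.28 Å, is shorter than that bond at the transition state of the methyl member, 2.36 Å. At the methylene end of the diene, C6-C7 at the transition state of the methyl member, 2.11 Å, is shorter than that bond at the transition state of the fluoro member, 2.18 Å. We read each structure across its two forming bonds: C6-C7 at the transition state of the methyl member, 2.11 Å, is shorter than C5-C2, 2.36 Å, and C6-C7 at the transition state of the fluoro member, 2.18 Å, is shorter than C5-C2, 2.28 Å.

Next we need one definition: by bond order is meant the Wiberg bond order in the IAO basis, at B3LYP-D3(BJ)/def2-SVP. How far have the two forming bonds come by this point? The mean share of their change in bond order that the two forming bonds have made at the transition state of the methyl member, 37%, and that at the transition state of the fluoro member, 35%, are about the same, and the transition state is early in both members. How evenly do they change? The synchronicity at the transition state of the fluoro member, 0.93, is larger than that at the transition state of the methyl member, 0.85.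

Where does each arrow end? In each drawn product C5-C2 and C6-C7 close a new ring of six atoms, C6-C9, C1-C5 and C2-C7 have dropped from double to single bonds, and C9-C1 is the double bond. Computed for each member, the reaction energy in electronic energy between the separate, relaxed molecules of the two sides at ωB97M-V/def2-TZVP//B3LYP-D3(BJ)/def2-SVP in the gas phase for the methyl member, -45.0 kcal/mol, and that for the fluoro member, -44.5 kcal/mol, are about the same.

And the C6-C7 distance at the transition state: does it go along with the barrier in this pair?

In this pair the lower barrier in electronic energy above the separated molecules at ωB97M-V/def2-TZVP//B3LYP-D3(BJ)/def2-SVP in the gas phase goes with the shorter C6-C7 distance at the transition state.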